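`N=[C:1]=[CH2:7].O=C[NH:5][CH3:8]`

Look for the bonds to be made, C7-H8 and C1-H5, and the bonds to be broken, H8-C8 and H5-N5, in this reaction: `N=[C:1]=[CH2:7].O=C[NH:5][CH3:8]>>[H]/N=[CH:1]\[CH3:7].O=C[N:5]=[CH2:8]`. The bonds that change in this step: two carbon-hydrogen bonds form, a carbon-hydrogen bond breaks, a hydrogen-nitrogen bond breaks, a carbon-nitrogen single bond becomes a double bond and a carbon-carbon double bond becomes a single bond; the members of its class, steps that start from two molecules, drawn from a public data set and recomputed here, share this pattern. The sorting looks at the changing bonds and at which of them share an atom, at nothing beyond in the molecules; the members hold up to 10 non-hydrogen atoms.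

What are you looking at? One molecule is the parent ketenimine. Its central carbon C1 has a double bond to C7, a methylene end, and a double bond to a nitrogen that carries one hydrogen. The other molecule is methylformamide. Its nitrogen N5 bears H5, a formyl group and the methyl carbon C8, and H8 is one of the three hydrogens on C8. Where does each hydrogen end up? H5 passes from N5 to C1, and H8 passes from C8 to C7. What happens to the heavy-atom skeleton? C8-N5 rises to a double bond and C7-C1 drops to a single bond. At the saddle point, you can trace the reacting atoms C1, C7, H8, C8, N5 and H5 as a ring of six atoms. And what is new in the products? In one, C1 bears the former H5 and a methyl group, which makes it ethanimine. In the other, N5 bears the formyl group and a double bond to a methylene end.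

The two barriers told here count from the separated molecules; in this class two molecules meet at the saddle point; all at B3LYP-D3(BJ)/def2-SVP in the gas phase, the geometries and harmonic frequencies too. The zero-point energy is the vibrational energy left at absolute zero; the saddle point's share less the starting point's is added to the electronic barrier. In electronic energy the barrier is 54.3 kcal/mol, with zero-point energy 51.7 kcal/mol: this step's correction comes to -2.6 kcal/mol. Four in five of 51 counted steps of the class show a correction from -3.7 kcal/mol to -2.8 kcal/mol, median -3.2 kcal/mol; this step's correction lies over that range. To estimate a further step of this class, take 3.2 kcal/mol off its electronic barrier and expect to be within 0.5 kcal/mol, as for at least four in five counted steps. For this step the median correction gives 51.1 kcal/mol, the computed barrier 51.7 kcal/mol: a gap of 0.6 kcal/mol, outside the margin. This step's electronic barrier is better taken from ωB97M-V/def2-TZVP, which on the same geometries gives 65.8 kcal/mol.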